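How high is the barrier of this step, and how far does the number differ from level to level?

Begin with the drawing: `CC(C)[CH:2]=[C:6]=O.Fc1cc(F)cc([CH:8]=[O:7])c1>>CC(C)[C@@H:2]1[C:6](=O)[O:7][C@H:8]1c1cc(F)cc(F)c1`. In the left-hand molecule, C2 carries a hydrogen and an isopropyl group and is doubly bonded to C6, which in turn carries a doubly bonded oxygen. In the second molecule, C8 carries a hydrogen and a phenyl ring with a fluorine on each meta position, and it is doubly bonded to O7. On the right-hand side, C2 is joined to C8 and C6 is joined to O7. So C2-C8 forms as a new bond and C6-O7 forms as a new bond, while C2-C6 drops to a single bond and C8-O7 drops to a single bond. The product holds a four-membered ring of C2, C6, O7 and C8, with the isopropyl group on C2 and the phenyl ring on C8, and C6 keeps its doubly bonded oxygen.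

As drawn, from left to right, this step is a [2+2] cycloaddition of a ketene with a carbonyl compound to a beta-lactone.

Two questions are open from here. How much energy does it take to reach the saddle point, and how much energy lies between the two sides? And what becomes of each answer when the level is changed?

The saddle point and the minima on both sides were optimised at B3LYP-D3(BJ)/def2-SVP, and every other level below is a single point on those geometries. Unless something else is named, an energy here is an electronic energy at B3LYP-D3(BJ)/def2-SVP in the gas phase, and a barrier is counted from the separated molecules. For this step the calculation gives a barrier in electronic energy above the separated molecules at B3LYP-D3(BJ)/def2-SVP in the gas phase that comes to 16.4 kcal/mol. Alongside it stands a reaction energy of -31.6 kcal/mol in electronic energy between the separate, relaxed molecules of the two sides at B3LYP-D3(BJ)/def2-SVP in the gas phase.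

Now the single points, starting with a pair that shares one functional. The first of the pair yields a barrier in electronic energy above the separated molecules at M06-2X/6-31G(d)//B3LYP-D3(BJ)/def2-SVP in the gas phase that comes to 21.3 kcal/mol. With it comes a reaction energy of -36.5 kcal/mol in electronic energy between the separate, relaxed molecules of the two sides at M06-2X/6-31G(d)//B3LYP-D3(BJ)/def2-SVP in the gas phase. Going from B3LYP-D3(BJ)/def2-SVP to M06-2X/6-31G(d)//B3LYP-D3(BJ)/def2-SVP, in electronic energy in the gas phase, raises the barrier, counted from the separated molecules, by 4.9 kcal/mol.

The second of the pair returns a barrier in electronic energy above the separated molecules at M06-2X/def2-TZVP//B3LYP-D3(BJ)/def2-SVP in the gas phase that comes to 23.4 kcal/mol. Beside that barrier stands a reaction energy of -30.9 kcal/mol in electronic energy between the separate, relaxed molecules of the two sides at M06-2X/def2-TZVP//B3LYP-D3(BJ)/def2-SVP in the gas phase. Going from B3LYP-D3(BJ)/def2-SVP to M06-2X/def2-TZVP//B3LYP-D3(BJ)/def2-SVP, in electronic energy in the gas phase, raises the barrier, counted from the separated molecules, by 7.1 kcal/mol.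

Another functional comes next. This single point supplies a barrier in electronic energy above the separated molecules at PBE0-D3(BJ)/def2-TZVP//B3LYP-D3(BJ)/def2-SVP in the gas phase that comes to 16.1 kcal/mol. Next to it we have a reaction energy of -35.2 kcal/mol in electronic energy between the separate, relaxed molecules of the two sides at PBE0-D3(BJ)/def2-TZVP//B3LYP-D3(BJ)/def2-SVP in the gas phase. Going from B3LYP-D3(BJ)/def2-SVP to PBE0-D3(BJ)/def2-TZVP//B3LYP-D3(BJ)/def2-SVP, in electronic energy in the gas phase, moves the barrier, counted from the separated molecules, by 0.3 kcal/mol, which counts as about the same.

The last single point delivers a barrier in electronic energy above the separated molecules at ωB97X-D/6-311+G(d,p)//B3LYP-D3(BJ)/def2-SVP in the gas phase that comes to 23.1 kcal/mol. Its companion is a reaction energy of -33.1 kcal/mol in electronic energy between the separate, relaxed molecules of the two sides at ωB97X-D/6-311+G(d,p)//B3LYP-D3(BJ)/def2-SVP in the gas phase. Going from B3LYP-D3(BJ)/def2-SVP to ωB97X-D/6-311+G(d,p)//B3LYP-D3(BJ)/def2-SVP, in electronic energy in the gas phase, raises the barrier, counted from the separated molecules, by 6.7 kcal/mol.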